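Let us start with what stands on the board. The first molecule, `CC(=O)/[CH:3]=[N+:9](/C)[O-:4]`, has an acetyl group on C3, a methyl group on N9, a formal positive charge on N9 and a formal negative charge on O4. The second, `C[Se][CH:2]=[CH2:1]`, carries a methylseleno group on C2, while C1 is a plain methylene end. In the product `C[Se][C@@H:2]1[C@@H:3](C(C)=O)[N:9](C)[O:4][CH2:1]1` we see a ring of five atoms, with the acetyl and the methylseleno group on neighbouring ring carbons. So C3-C2 forms and O4-C1 forms, C3-N9 drops to a single bond, and C2-C1 drops to a single bond. At the saddle point the reacting atoms form a ring of five atoms; the approach is endo, and the acetyl carbonyl group is s-trans to the reacting C3-N9 double bond.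

How high is the barrier? And which number do we mean when we say that word? We fix a convention before we write anything down: the level is ωB97M-V/def2-TZVP//B3LYP-D3(BJ)/def2-SVP in the gas phase and the energies are given in electronic energy, unless something else is named; a barrier is counted from the separated molecules.

For this saddle point the calculation gives a 14.1 kcal/mol barrier in electronic energy above the separated molecules at ωB97M-V/def2-TZVP//B3LYP-D3(BJ)/def2-SVP in the gas phase. Next we walk through the kinds of energy. With the vibrational ground state counted in, we have a 15.3 kcal/mol barrier in electronic energy with zero-point energy above the separated molecules at ωB97M-V/def2-TZVP//B3LYP-D3(BJ)/def2-SVP in the gas phase. The enthalpy of activation is the difference in heat content, thermal terms included, between the saddle point and the starting molecules. Here that is a 14.8 kcal/mol barrier in enthalpy above the separated molecules at ωB97M-V/def2-TZVP//B3LYP-D3(BJ)/def2-SVP in the gas phase. Then comes the free energy, where we find a 28.3 kcal/mol barrier in free energy (harmonic, 1 atm) above the separated molecules at ωB97M-V/def2-TZVP//B3LYP-D3(BJ)/def2-SVP in the gas phase. As a shift, going from electronic energy to free energy (harmonic, 1 atm) at B3LYP-D3(BJ)/def2-SVP in the gas phase raises the barrier, counted from the separated molecules, by 14.2 kcal/mol. What does the treatment of the low modes do? We obtain a 28.9 kcal/mol barrier in free energy (low modes after Grimme, 1 atm) above the separated molecules at ωB97M-V/def2-TZVP//B3LYP-D3(BJ)/def2-SVP in the gas phase.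

Now the other axis on the board, the level of theory on frozen geometries: keeping the structures of the saddle point and of the minima on both sides as B3LYP-D3(BJ)/def2-SVP gave them, the barrier in electronic energy above the separated molecules in the gas phase is 9.6 kcal/mol at B3LYP-D3(BJ)/def2-SVP, 19.0 kcal/mol at B3LYP/6-31G(d), 8.7 kcal/mol at B3LYP-D3(BJ)/6-31G(d) and 14.1 kcal/mol at ωB97M-V/def2-TZVP. Against the geometry's own level, in electronic energy in the gas phase, the change from B3LYP-D3(BJ)/def2-SVP to B3LYP/6-31G(d)//B3LYP-D3(BJ)/def2-SVP raises the barrier, counted from the separated molecules, by 9.4 kcal/mol. For the other one, in electronic energy in the gas phase, the change from B3LYP-D3(BJ)/def2-SVP to B3LYP-D3(BJ)/6-31G(d)//B3LYP-D3(BJ)/def2-SVP moves the barrier, counted from the separated molecules, by 0.9 kcal/mol, which counts as about the same.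

We come back to the standard state, which we left open, and there the computed value is a 26.4 kcal/mol barrier in free energy (harmonic, 1 M) above the separated molecules at ωB97M-V/def2-TZVP//B3LYP-D3(BJ)/def2-SVP in the gas phase.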